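One partner ends in a carbon that bears a single hydrogen, and the other in an aldehyde group beside a stereocentre: `[CH:1]#[N+:2][S-:6].CO[C@H](C)[CH:8]=[O:5]>>CO[C@H](C)[C@H:8]1[CH:1]=[N:2][S:6][O:5]1`.

As drawn, from left to right, this step is a 1,3-dipolar cycloaddition of a nitrile sulfide to a carbonyl group. This way round is one of two ways in which these two partners could add; calculation alone does not settle which way such partners take in an experiment.

What does each molecule bring? The nitrile sulfide is a chain of three heavy atoms: C1 carries one hydrogen and a triple bond to N2, and N2, with a formal positive charge, is bonded to S6, with a formal negative charge. The aldehyde carbon C8 carries one hydrogen and a double bond to O5, and its neighbour bears a methoxy group and a methyl group.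

Which bonds change? C1-C8 forms and S6-O5 forms. C8-O5 drops to a single bond, and C1-N2 drops to a double bond.

What does the product hold? It has a five-membered ring, in which C8 is a new stereocentre and N2 and S6 carry no formal charge.

Nothing was optimised in a solvent model: the gas-phase geometries are kept, and the energy in such a model is computed on them as they are; each barrier stands above the separated molecules; the level is B3LYP-D3(BJ)/def2-SVP throughout, and the kind of energy is electronic.

For this step the calculation gives a barrier of 8.4 kcal/mol in the gas phase and of 10.6 kcal/mol in a conductor-like polarizable continuum model of toluene: a change of +2.2 kcal/mol.

Across the 52 steps counted in this class, eight of ten shifts lie from +1.2 kcal/mol to +2.7 kcal/mol, around a median of +1.9 kcal/mol; this step does not belong to those counted and lies within that span; the remark given above for this step is of the kind for which most steps were kept out of such counts.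

As for a further step of this class, the class's rule gives that step's barrier in the conductor-like model of toluene as the one in the gas phase plus 1.9 kcal/mol; the margin on that is 0.8 kcal/mol (so far does the span reach from its median); the margin is as wide as the shift scatters in the class and says nothing of a model's accuracy.

On the present step 8.4 kcal/mol plus 1.9 kcal/mol comes out at 10.3 kcal/mol; the calculation in the conductor-like model of toluene gives 10.6 kcal/mol, so that 0.3 kcal/mol lies between the two, inside the margin; the barrier in the gas phase, left as it is, lies 2.2 kcal/mol from the value computed in the conductor-like model of toluene.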